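Which bonds have to be made and broken, and between which labelled atoms, in `CCOC(=O)[C@@:1]1(C(F)(F)F)[CH2:6][C:3](=O)[O:5]1>>CCOC(=O)[C:1](C(F)(F)F)=[CH2:6].O=[C:3]=[O:5]`?

As drawn, from left to right, this step is a loss of carbon dioxide from a beta-lactone ([2+2] cycloreversion to an alkene).

Two bonds break: C6-C3 and C1-O5. No bond forms between atoms that are unbonded as drawn. The other two changes lie on bonds already present: C6-C1 rises to a double bond, and O5-C3 rises to a double bond.

What is the reactant that carries these four bonds? It is a single molecule built on a four-membered ring, and the ring runs C1, C6, C3, O5 and back to C1. C3 is the carbonyl carbon of the lactone: besides its ring bonds to C6 and O5, it has a double bond to an oxygen that bears no label. O5 is the ring oxygen, bonded to C3 and C1. C6 is a methylene group between C1 and C3.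

What sits at the reacting atoms beyond the ring? C1 bears no hydrogen. Its four neighbours are O5, C6, the carbon of a trifluoromethyl group and the carbonyl carbon of an ethyl ester group, and the drawing gives this stereocentre a defined configuration. C6 bears two hydrogens. The trifluoromethyl and ethyl ester groups carry no labels and are drawn unchanged on both sides.

What is new on the product side? It holds two molecules. One is the alkene `[CH2:6]=[C:1](C(=O)OCC)C(F)(F)F`, with a double bond between C1 and C6: C6 is now a methylene end, and C1, bearing the trifluoromethyl and ester groups, is no longer a stereocentre. The other is carbon dioxide, `O=[C:3]=[O:5]`, in which C3 bears two double bonds to oxygen, one of them to O5.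

Counted from the reactant at its lowest located minimum; in this class one molecule passes through the saddle point; all at B3LYP-D3(BJ)/def2-SVP, geometries and harmonic frequencies too, as an ideal gas at 298.15 K and 1 atm. A Gibbs free energy of activation adds to the electronic barrier the changes in zero-point energy, thermal enthalpy and, times minus the temperature, entropy. 41.2 kcal/mol in electronic energy, 38.8 kcal/mol in free energy: a correction of -2.4 kcal/mol. One molecule keeps its translation and nearly all its rotation: the entropy term alone comes to -0.3 kcal/mol. Four in five of 170 counted reactions of the class show a correction from -3.4 kcal/mol to -2.3 kcal/mol, median -2.9 kcal/mol; here it lies inside that range. Among these reactions a correction of -2.9 kcal/mol brought the electronic barrier to the one in free energy, within a margin of 0.6 kcal/mol, in at least four cases in five. For this reaction the median correction gives 38.3 kcal/mol, the computed barrier 38.8 kcal/mol: a gap of 0.5 kcal/mol, inside the margin.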